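Which bonds have to be made and broken in `COC(=O)[CH:4]=[N+:3]=[N-:2].COC[CH:8]=[S:5]>>COC[C@@H:8]1[N:2]=[N:3][C@@H:4](C(=O)OC)[S:5]1`, and what can be said of its barrier?

C4-S5 and N2-C8 are the two bonds to make. Nothing has to be broken outright: C4-N3 drops to a single bond, and S5-C8 drops to a single bond. The step drawn here, read from left to right, is a 1,3-dipolar cycloaddition of a diazo compound to a thiocarbonyl group.

Take the two molecules in turn. The diazo compound, `COC(=O)[CH:4]=[N+:3]=[N-:2]`, is methyl diazoacetate. Its carbon C4 carries one hydrogen and the methyl ester group, and a double bond joins it to N3. N3 bears the formal positive charge and is double-bonded to N2, which bears the formal negative charge and has no other neighbour. The partner, `COC[CH:8]=[S:5]`, is a thioaldehyde. Its carbon C8 carries one hydrogen and a methoxymethyl group, and it is double-bonded to S5, which has no other neighbour.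

The two new bonds join the molecules at both ends of each reacting unit: the diazo carbon C4 meets the sulfur S5, and the end nitrogen N2 meets the thiocarbonyl carbon C8. N3 takes on no new partner.

The product, `COC[C@@H:8]1[N:2]=[N:3][C@@H:4](C(=O)OC)[S:5]1`, is a neutral five-membered ring of S5, C4, N3, N2 and C8. C4 now bears S5 beside its hydrogen, its ester group and N3, and C8 bears N2 beside its hydrogen, its methoxymethyl group and S5. Both ring carbons are drawn as stereocentres, and the formal charges are gone.

The geometries come from B3LYP-D3(BJ)/def2-SVP; the barriers, electronic energies in the gas phase, count from the separated molecules. From B3LYP/def2-SVP to B3LYP-D3(BJ)/def2-SVP this step's barrier goes from 10.3 kcal/mol to 2.9 kcal/mol: by -7.4 kcal/mol. The class's own record, 30 steps computed alike: a median move of -7.7 kcal/mol, eight of ten from -9.2 kcal/mol to -6.3 kcal/mol: this step lies inside that span. For a next step of this class computed alike: add the class's median to the barrier at B3LYP/def2-SVP and allow for 1.5 kcal/mol: in eight of ten or more of these steps the sum lay that near the barrier at B3LYP-D3(BJ)/def2-SVP. This step's own sum, 2.6 kcal/mol, misses its barrier at B3LYP-D3(BJ)/def2-SVP by 0.3 kcal/mol: within the allowance; with nothing added the two barriers lie 7.4 kcal/mol apart; this step is one of the 30 steps counted.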